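The bonds to make and break, by atom label, can be read from this drawing: `C[C:9]#[N+:7][N-:5][C:4](CC#N)=[CH2:6]>>C[C:9]1=[N:7][N:5]=[C:4](CC#N)[CH2:6]1`. The step drawn here, read from left to right, is a 1,5-electrocyclisation of an N-vinyl nitrile imine. C9-C6 is the one new bond, and no bond breaks outright. It joins the two ends of the five-atom chain that runs from C9 through N7, N5 and C4 to C6. The reactant is a single open-chain molecule with a formal plus charge on N7 and a formal minus charge on N5. The product is a single ring of five atoms with two neighbouring nitrogens, and it carries no formal charges. C4-C6 drops to a single bond. N5-C4 rises to a double bond. C9-N7 is drawn as a triple bond in the reactant and as a double bond in the product. At the reacting carbons, C9 carries a methyl group and C4 carries a cyanomethyl group, while C6 has only its two hydrogens. The class is one in which one molecule becomes another; a single level serves throughout, B3LYP-D3(BJ)/def2-SVP in the gas phase, for geometries and harmonic frequencies too; for both reaction energies the reactant side's energy is taken off the product side's: a difference between the reactant and the product, each at its lowest located minimum; free energies are for ideal gases at 298.15 K, each species at 1 atm. This step's reaction energy: -37.3 kcal/mol in electronic energy, -34.1 kcal/mol in free energy; the correction is +3.2 kcal/mol. This correction is made of +0.5 kcal/mol in zero-point energy and thermal enthalpy and +2.7 kcal/mol in the entropy term. Taking every class together, over 14,077 computed steps in which one molecule becomes another, none larger than 26 non-hydrogen atoms, the correction has a median of 0.0 kcal/mol, and four in five lie between -1.7 kcal/mol and +2.8 kcal/mol; a step of an unknown class can go by its electronic reaction energy alone, give or take 2.8 kcal/mol. +3.5 kcal/mol is the median correction of 133 counted steps of this one class; four in five of them lie from +2.4 kcal/mol to +4.0 kcal/mol; this step lies inside that range. With the class known, add 3.5 kcal/mol to a further step's electronic reaction energy to get the one in free energy, with a margin of 1.1 kcal/mol (how far that range reaches from its median); it is the correction's spread that the margin measures: how accurate the reaction energy is at this level is another matter. On this step the coarser rule adds nothing: -37.3 kcal/mol against -34.1 kcal/mol computed, 3.2 kcal/mol apart, outside the coarser rule's margin of 2.8 kcal/mol. The class's rule, worked likewise: -37.3 kcal/mol plus 3.5 kcal/mol gives -33.8 kcal/mol, 0.3 kcal/mol from the computed -34.1 kcal/mol, inside the class's margin of 1.1 kcal/mol; on this step the class's rule is the closer of the two. This step's electronic reaction energy is better taken from ωB97M-V/def2-TZVP, which on the same geometries gives -47.9 kcal/mol.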